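Hydrogen atoms and one fluorinated phenyl ring are all that sit on the reacting atoms of `[CH:5]#[N+:3][NH-:9].Fc1ccc([CH:7]=[O:4])cc1>>Fc1ccc([C@@H:7]2[NH:9][N:3]=[CH:5][O:4]2)cc1`. As drawn, from left to right, this step is a 1,3-dipolar cycloaddition of a nitrile imine to a carbonyl group. The nitrile imine `[CH:5]#[N+:3][NH-:9]` is a chain of three atoms, C5, N3 and N9. C5 bears one hydrogen and is triply bonded to N3, which carries the formal positive charge; N9 bears one hydrogen and the formal negative charge. The partner `Fc1ccc([CH:7]=[O:4])cc1` is an aldehyde: C7 bears one hydrogen and the phenyl ring, with fluorine para to C7 on that ring, and O4 is doubly bonded to C7. Two bonds form, C5-O4 and N9-C7, each joining an end of the chain to an atom of the carbonyl group. O4-C7 drops to a single bond, and C5-N3, drawn triple in the nitrile imine, is drawn double in the product. That product, `Fc1ccc([C@@H:7]2[NH:9][N:3]=[CH:5][O:4]2)cc1`, carries no formal charge and holds a ring of five atoms in the sequence C7, N9, N3, C5, O4, with C7 drawn as a stereocentre of defined configuration. As its zero a barrier has the separated molecules; the barriers told here are electronic energies, all at B3LYP-D3(BJ)/def2-SVP; a solvent model enters by single points alone, on the geometries optimised in the gas phase. The barrier of this step is 5.3 kcal/mol in the gas phase, 6.9 kcal/mol in a conductor-like polarizable continuum model of toluene: the change of medium shifts the barrier by +1.6 kcal/mol. Across the 54 steps counted in this class, the shifts centre on a median of +1.6 kcal/mol, with eight of ten inside +1.0 kcal/mol to +2.1 kcal/mol; this step belongs to those counted and lies within that span. When a further step of the class is taken up, to get the barrier in the conductor-like model of toluene, add 1.6 kcal/mol to the one in the gas phase, the margin being 0.6 kcal/mol, the farthest that the span runs from its median; no error of a continuum model is in that margin, only the spread of the shift. Put to this step, the rule gives 5.3 kcal/mol plus 1.6 kcal/mol, or 6.9 kcal/mol: to the tenth the barrier computed in the conductor-like model of toluene; had nothing been added, 1.6 kcal/mol would lie between the two.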